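Question: for the addition `N[C:3](O)=[CH2:9].C[C:7](=O)[NH2:5]>>C[C:7](=O)[C:3](N)(O)[CH2:9][NH2:5]`, trace the bond changes along the computed path, locate the transition state, give its height, and state the order in which the bonds change.

The reacting atoms form a ring of four: C7, C3, C9 and N5. Two of these atoms come from each partner. C3 and C9 are the two carbons of the double bond in `N[C:3](O)=[CH2:9]`, where C3 carries an amino group and a hydroxyl group and C9 is the methylene end. C7 and N5 are the carbonyl carbon and the amide nitrogen of `C[C:7](=O)[NH2:5]`, joined to each other in the reactant. In the product `C[C:7](=O)[C:3](N)(O)[CH2:9][NH2:5]` the acetyl group sits on C3 and the amino group on C9. Reading the two sides against each other gives the list of changes. C7-C3 forms. N5-C9 forms. C7-N5 breaks. C3-C9 drops to a single bond. The amide is thus split across the double bond, its two fragments ending on neighbouring carbons.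

Three questions are open. Where on the path does the transition state lie? How high is it? Does the cleavage of the amide bond keep pace with the making of the carbon-carbon bond?

Two conventions come before any number. For the bonding, by bond order is meant the Wiberg bond order in the IAO basis, by charge the IAO charge. For the energies, energies are given in electronic energy at B3LYP-D3(BJ)/def2-SVP in the gas phase, unless something else is named, and a barrier is counted from the complex of the two partners.

The walk starts at the reactant end of the stretch, and the thing to look at there is the distance across the ring between the two partners, set against the amide bond inside one of them. The calculation finds that at 1% of the stretch of the path in which the bonds change the electronic energy at B3LYP-D3(BJ)/def2-SVP in the gas phase is 33.9 kcal/mol above the complex of the two partners, with C7-C3 at 2.53 Å (bond order 0.02), N5-C9 at 2.51 Å (0.01), C7-N5 at 1.39 Å (1.14).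

Next comes the top of the profile. On its position, the transition state lies at 40% of the stretch of the path in which the bonds change. Its height above the starting complex is a barrier in electronic energy above the complex of the two partners at B3LYP-D3(BJ)/def2-SVP in the gas phase that comes to 71.8 kcal/mol. A single-point energy on the same geometry yields a barrier in electronic energy above the complex of the two partners at ωB97M-V/def2-TZVP//B3LYP-D3(BJ)/def2-SVP in the gas phase that comes to 71.4 kcal/mol.

Beyond the summit the question is what each of the three bonds in the ring looks like on the product side of the top, and in particular what remains of the link between the carbonyl carbon and its nitrogen. In the computed profile, at 50% of the stretch of the path in which the bonds change the electronic energy at B3LYP-D3(BJ)/def2-SVP in the gas phase is 65.5 kcal/mol above the complex of the two partners, with C7-C3 at 1.79 Å (bond order 0.66), N5-C9 at 1.88 Å (0.69), C7-N5 at 1.58 Å (0.75).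

The last question concerns the two bonds that share C7, the one it acquires and the one it gives up. As for their sequence, along the path C7-N5 lags behind C7-C3.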